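Bonds to make and break in `Cl[C:6]#[N+:5][N-:1]c1ccccc1.CO[CH:7]=[CH2:3]>>CO[C@H:7]1[C:6](Cl)=[N:5][N:1](c2ccccc2)[CH2:3]1`: C6-C7 and N1-C3 form, and one bond each of the multiple links C6-N5 and C7-C3 is given up. As drawn, from left to right, this step is a 1,3-dipolar cycloaddition of a nitrile imine to an alkene.

Now the partners, one at a time. `Cl[C:6]#[N+:5][N-:1]c1ccccc1` is the nitrile imine, an open chain of C6, N5 and N1 with a substituent at each end. C6 carries a chlorine atom and is triple-bonded to N5. N5 carries the formal plus charge. N1, joined to N5 by a single bond, carries the formal minus charge and a phenyl ring. C6 and N1 are the two ends of the chain, and these are the atoms that take up the new bonds. `[CH2:3]=[CH:7]OC` is methyl vinyl ether, an alkene with two carbons. C7 is the alkene carbon that holds the methoxy group through its oxygen, plus one hydrogen. C3 is the methylene end, with two hydrogens.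

The pairing as drawn joins the chlorine-bearing C6 to the methoxy-bearing C7, and the phenyl-bearing N1 to the methylene carbon C3. C7-C3 drops to a single bond. C6-N5 drops to a double bond. N5-N1 is drawn single on both sides of the arrow.

What is new in `CO[C@@H:7]1[CH2:3][N:1](c2ccccc2)[N:5]=[C:6]1Cl` is a neutral five-membered ring, closed by the two new bonds, with no formal charges drawn. In it C6 bears chlorine and N1 bears phenyl, and C7 bears methoxy and hydrogen and is a stereocentre as drawn.

Barriers from the separated molecules, in electronic energy, in the gas phase, on geometries optimised at B3LYP-D3(BJ)/def2-SVP. Between B3LYP-D3(BJ)/def2-SVP and ωB97M-V/def2-TZVP this step's barrier moves by +4.2 kcal/mol: from 2.1 kcal/mol to 6.3 kcal/mol. In its class, 173 steps computed alike, the same change comes to +3.7 kcal/mol in the median and to between +3.0 kcal/mol and +5.3 kcal/mol in eight of ten: this step lies inside that span. The barrier at B3LYP-D3(BJ)/def2-SVP with the class's median added came within 1.6 kcal/mol of the barrier at ωB97M-V/def2-TZVP in eight of ten or more of these steps: allow for as much on a next step of the class. This step's own sum, 5.8 kcal/mol, misses its barrier at ωB97M-V/def2-TZVP by 0.5 kcal/mol: within the allowance.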